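The step as drawn is `[Cl:1][c:4]1nc(NCc2ccco2)c2c([nH]cn2)c1.C(CC)[NH2:8]>>[Cl-:1].C(C[NH2+:8][c:4]1nc(c2c(c1)[nH]cn2)NCc1ccco1)C`. The substrate has a six-membered ring with one nitrogen, fused to a five-membered ring with two nitrogens. C4 carries Cl1, and its neighbours in the ring are that lone ring nitrogen and a carbon bearing one hydrogen. On the other side of the ring nitrogen stands a carbon with an amine nitrogen on it, and this nitrogen is joined through a methylene group to a furan ring. The propylamine brings N8, with two hydrogens on it and a propyl chain. C4-N8 forms and Cl1-C4 breaks. In the products, Cl1 is a chloride ion and N8, bonded to C4, carries a positive charge. The drawing shows an attack by a neutral amine on a heteroaryl carbon that bears chlorine.

How high is the barrier of this step? Which kind of energy does a number for it stand for, and from which zero is it counted? Here, barriers count from the separated molecules, in gas-phase electronic energy, unless said otherwise. The energies and coordinates rest on a neural network potential, OrbMol v2. The saddle point of this step has a barrier that comes to 25.6 kcal/mol in electronic energy above the isolated molecules. The path started from one initial conformer.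

Free energy is the next kind on hand. The treatment of low modes after Grimme gives each vibration an entropy between that of a harmonic oscillator and that of a free rotor, closer to the rotor the softer the vibration, and leaves zero-point energy and enthalpy harmonic. With that treatment, the same saddle point has a barrier that comes to 39.9 kcal/mol in free energy (298 K, 1 atm, Grimme's treatment of low modes) above the isolated molecules. Put as a shift, free energy in place of electronic energy raises the barrier from the isolated molecules by 14.3 kcal/mol.

Does the count have to begin with the two molecules apart? The substrate and the propylamine can also be counted as a pair. Taken that way, the saddle point has a barrier that comes to 32.9 kcal/mol in electronic energy above the partners' complex. Set beside the first number, counting from the partners' complex instead of the separate molecules adds 7.3 kcal/mol to the electronic barrier. Back on the second kind of energy, the same saddle point has a barrier that comes to 34.0 kcal/mol in free energy above the complex of both partners.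

And where does the step lead? The step has a reaction energy of -12.1 kcal/mol in electronic energy from the first minimum to the last, the products staying together as an ion pair (from the complex, not from the separated molecules). The potential imitates ωB97M-V/def2-TZVPD. The energy of the saddle point was lowered by three tenths of a kcal/mol, a shift fitted to DFT on steps of this kind.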